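On the page stand `O[NH:10][NH:13][C:11]#[CH:6]>>O/[N:10]=[NH+:13]/[C-:11]=[CH2:6]`, the first reaction, and `[H]/N=[C:12](/N)[CH2:7][C:1]1(N)C[NH:4]1>>[H]/N=[C:12](/N)[NH:4]C[C:1](N)=[CH2:7]`, the second reaction. Both drawings are built from carbon, nitrogen and hydrogen; the first reaction also carries an oxygen, and the second reaction has none.

Start with the first reaction. What goes in is a short open chain. A hydroxy group sits on N10, N10 is joined to N13, and N13 is joined to an alkyne whose inner carbon is C11 and whose terminal carbon is C6. N10 carries the hydrogen H10, N13 carries a hydrogen of its own, and C6 carries the alkyne hydrogen. Reading across the arrow, one hydrogen changes place, from a nitrogen at one end of the nitrogen-carbon chain to the carbon at the other end. The N10-H10 bond breaks and the C6-H10 bond forms. N10-N13 rises to a double bond. C11-C6, a triple bond in the reactant, is drawn as a double bond in the product. The hydroxy group stays on N10, and N13 keeps its hydrogen. C6 ends with two hydrogens, a methylene end. The drawn product also holds something absent at the start: a formal plus charge on N13 and a formal minus charge on the bonded atom C11.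

The level is ωB97M-V/def2-TZVP on geometries from B3LYP-D3(BJ)/def2-SVP in the gas phase throughout; each barrier is counted from the minimum at the reactant end of the path. Temperature 298.15 K; zero-point and thermal terms from a frequency calculation at B3LYP-D3(BJ)/def2-SVP. The first reaction's barrier in kcal/mol: electronic energy 57.4; with zero-point energy 53.7; enthalpy 53.2; free energy (harmonic, 1 atm) 54.3; free energy (low modes after Grimme, 1 M) 54.3.

The second reaction opens with a ring. What goes in carries an aziridine, a ring of three atoms made up of C1, N4 and a methylene carbon. C1 carries an amino group and, outside the ring, the methylene carbon C7. C7 is joined to C12, the carbon of an amidine group, which bears an imine nitrogen and an amino group. N4 bears one hydrogen. Two bonds break and one forms. The N4-C1 bond breaks, which opens the ring. The C12-C7 bond breaks as well, and the N4-C12 bond forms, which puts the amidine carbon on the ring nitrogen. C1-C7 rises to a double bond. At the transition state the reacting atoms N4, C12, C7 and C1 form a ring of four atoms. The product is an open chain: the amidine carbon sits on N4, N4 sits on the old ring methylene, and that methylene sits on C1. C1 keeps its amino group and now has a double bond to C7, a methylene end. Every hydrogen stays on the atom that held it at the start.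

The barrier of the second reaction, kind by kind, in kcal/mol: 62.3 (electronic energy), 60.1 (with zero-point energy), 59.8 (enthalpy), 61.3 (free energy, harmonic, 1 atm), 60.7 (free energy, low modes after Grimme, 1 M). Moving the standard state from 1 atm to 1 M leaves both free-energy barriers as they are: in each reaction one species goes in and one saddle point comes out. Apart from the standard state, the last step moves the first reaction's barrier by about -0.1 and the second's by about -0.6 kcal/mol: the low modes' treatment after Grimme.

Back at the drawings, each reaction ends with a double bond between two atoms that were singly bonded at the start: two nitrogens in the first reaction, two carbons in the second reaction. Beyond that they part ways. The first reaction keeps its heavy atoms joined in the same order, oxygen, nitrogen, nitrogen, carbon, carbon, and moves a hydrogen along them. The second reaction leaves its hydrogens where they are and reconnects its heavy atoms, with a ring lost on the way. The first reaction's product carries formal charges, and the second reaction's product carries none. A triple bond stands in one starting drawing, a ring of three atoms in the other.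

Laid side by side, one or more of the bonds that form or break in the first reaction end at a hydrogen atom, in the second reaction none does; both start from one molecule and end as one; the two are paired because their electronic barriers lie within 5.0 kcal/mol, their heavy atoms within three, they share no molecule and are not of one class. The second reaction's barrier is the higher in both: by 4.9 kcal/mol in electronic energy and by 6.4 kcal/mol in free energy (low modes after Grimme, 1 M), a gap wider by 1.5 kcal/mol. Step by step, the first reaction's barrier less the second's changes by -1.5 with zero-point energy, by -0.2 on the way to enthalpy, by -0.4 on the way to free energy and by +0.6 kcal/mol in the last step; a plus raises the first reaction's barrier against the second's. Of the four steps zero-point energy moves the gap most; in 74 of every 100 pairs of this kind (a hydrogen at the changing bonds in one reaction alone; both from one molecule to one) chosen as this one is, computed alike, in which one step leads at all, the same step leads; the parts of zero-point energy and of the last step have opposite signs. With zero-point energy the first reaction's barrier changes by -3.7 and the second reaction's by -2.2 kcal/mol: the lower step is the first reaction's.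

N10-H10 sits on the nitrogen that carries the hydroxy group, at the opposite end of the nitrogen-carbon chain from C6.

Counted off the drawings, the first reaction has four bonds to hydrogen at its start and the second ten. Above 2,500 cm-1 the first reaction has four modes in the reactant and three at the saddle point, the second ten and ten; in both the first count equals the number of bonds to hydrogen atoms; N10-H10, the one bond to hydrogen that breaks in the first reaction, stands beside one such mode that is missing at its saddle point; the second reaction has no bond to hydrogen that breaks and keeps every such mode. Of the two zero-point steps the modes above 2,500 cm-1 give -5.2 in the first reaction and -0.5 kcal/mol in the second, the lower in the first reaction; all other modes together give +1.5 in the first and -1.7 kcal/mol in the second. The zero-point step is the lower where a hydrogen is among the atoms whose bonds form or break, as in 79 of 100 pairs of this kind; here every pair of the kind is counted, whichever step leads, and only the two zero-point steps are compared. Stretches of bonds to hydrogen make up the modes above 2,500 cm-1; the first reaction's saddle point has one such stretch fewer than the reactant, that of the bond to hydrogen that breaks, and that stretch's zero-point energy comes off the barrier; of the gap of 4.7 kcal/mol that the modes above 2,500 cm-1 put between the two zero-point steps, all other modes together close 3.2 kcal/mol again.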